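Given `C[S:3]Cc1ccoc1.C1CC1[CH2:9][Br:1]>>C[S@@+:3](Cc1ccoc1)[CH2:9]C1CC1.[Br-:1]`, the forecaster reasoned that two neutral molecules would give a pair of ions in this step. As drawn, from left to right, this step is a bimolecular alkylation of a sulfide by an alkyl halide to a sulfonium salt. Partner A is `C[S:3]Cc1ccoc1`, which bears S3, and partner B is `[Br:1][CH2:9]C1CC1`, which bears Br1 and C9. S3 carries a methyl group and a methylene group that leads to a furan ring. C9 is a methylene carbon that joins Br1 to a three-membered ring. On the right, S3 is a sulfonium centre with three carbon groups, and Br1 stands alone as bromide. The new bond is S3-C9, and C9-Br1 breaks.

The forecaster argued that the surrounding medium would be essential to carry those ions. The forecaster reasoned that the methylene group would keep the furan ring out of conjugation with the sulfur lone pair. Sulfur should therefore remain a reasonably good nucleophile toward the bromide. The primary carbon C9 should be open to attack. The three-membered ring might lend C9 a little electronic help and so should trim the barrier slightly. Bromide should be a good leaving group. The forecaster estimated the barrier from these features and from the polar aprotic medium. The forecaster pictured C9-Br1 stretched beyond its normal length at the saddle point. The forecaster reasoned that S3-C9 would still be long there because of the large size of sulfur. The two distances should be close to each other. The forecaster judged that the two bonds would be balanced at the saddle point and concluded that the transition state would be central.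

The calculation locates a saddle point with a single imaginary frequency of 226i cm-1, and the path has a single stage. Of the stretching of the two forming and breaking bonds in the imaginary mode, S3-C9 makes up 55%. For the carbon-bromine bond, the optimised structures have C9-Br1 at 2.01 Å at the reactant end of the path and C9-Br1 at 2.70 Å at the transition state. The forecast of 2.48 Å for C9-Br1 came out 0.22 Å too short. For the sulfur-carbon bond, the path supplies S3-C9 at 1.84 Å at the product end of the path and S3-C9 at 2.66 Å at the transition state. The forecast of 2.45 Å for S3-C9 came out 0.21 Å too short.

How far has each bond come at the saddle point? By bond order is meant the Wiberg bond order in the IAO basis, by charge the IAO charge, at B3LYP-D3(BJ)/ma-def2-SVP (with p functions on hydrogen). The structure there has S3-C9 with a bond order of 0.28 at the transition state and C9-Br1 with a bond order of 0.34. In terms of progress, S3-C9 has made 30% of its change in bond order, and C9-Br1 has made 64% of its change in bond order. On average the two forming and breaking bonds stand at 47% of their change in bond order, with a synchronicity of 0.63 at the transition state. The blind forecast that the transition state would be central holds: the transition state is central.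

Next, the charges on the reacting atoms. Sulfur appears as S3 with a charge of 0.03 e at the reactant end of the path and then S3 with a charge of 0.20 e at the transition state. The central carbon appears as C9 with a charge of -0.23 e at the reactant end of the path and then C9 with a charge of -0.09 e at the transition state. Bromine appears as Br1 with a charge of -0.17 e at the reactant end of the path and then Br1 with a charge of -0.73 e at the transition state. Counted over each molecule, partner A has given up 0.24 e of charge at the transition state, and partner B has taken up 0.24 e of charge at the transition state.

For the energies, what follows is electronic energy at ωB97M-V/def2-TZVP on geometries from B3LYP-D3(BJ)/ma-def2-SVP (with p functions on hydrogen) in a conductor-like polarizable continuum model of acetonitrile wherever nothing else is named, with each barrier counted from the separated molecules; the geometries were optimised in that medium too. Reaching the saddle point asks for deformation of both molecules. The electronic distortion energy of partner A at B3LYP-D3(BJ)/ma-def2-SVP (with p functions on hydrogen) in a conductor-like polarizable continuum model of acetonitrile, 0.2 kcal/mol, is smaller than that of partner B, 17.9 kcal/mol. Against that deformation stands an electronic interaction energy of -10.2 kcal/mol between the two distorted partners at the transition state at B3LYP-D3(BJ)/ma-def2-SVP (with p functions on hydrogen) in a conductor-like polarizable continuum model of acetonitrile. The medium enters as well, and the comparison runs over three media. Going from the gas phase to a conductor-like polarizable continuum model of acetonitrile at B3LYP-D3(BJ)/ma-def2-SVP (with p functions on hydrogen), both on the geometries optimised in a conductor-like polarizable continuum model of acetonitrile, in electronic energy, lowers the barrier, counted from the separated molecules, by 10.5 kcal/mol. Going from the gas phase to a conductor-like polarizable continuum model of dichloromethane at B3LYP-D3(BJ)/ma-def2-SVP (with p functions on hydrogen), both on the geometries optimised in a conductor-like polarizable continuum model of acetonitrile, in electronic energy, lowers the barrier, counted from the separated molecules, by 9.2 kcal/mol. Going from the gas phase to a conductor-like polarizable continuum model of water at B3LYP-D3(BJ)/ma-def2-SVP (with p functions on hydrogen), both on the geometries optimised in a conductor-like polarizable continuum model of acetonitrile, in electronic energy, lowers the barrier, counted from the separated molecules, by 10.7 kcal/mol. The two sides of the step are separated by a reaction energy of -7.1 kcal/mol in electronic energy between the separate, relaxed molecules of the two sides at ωB97M-V/def2-TZVP//B3LYP-D3(BJ)/ma-def2-SVP (with p functions on hydrogen) in a conductor-like polarizable continuum model of acetonitrile.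

How high is the barrier itself? Keeping the structures of the saddle point and of the minima on both sides as B3LYP-D3(BJ)/ma-def2-SVP (with p functions on hydrogen) gave them, the barrier in electronic energy above the separated molecules in a conductor-like polarizable continuum model of acetonitrile is 8.0 kcal/mol at B3LYP-D3(BJ)/ma-def2-SVP (with p functions on hydrogen), 15.9 kcal/mol at M06-2X/def2-TZVP, 13.3 kcal/mol at PBE0-D3(BJ)/def2-TZVP, 15.6 kcal/mol at ωB97X-D/def2-TZVP and 15.6 kcal/mol at ωB97M-V/def2-TZVP. The blind forecast of 22.0 kcal/mol for the barrier in electronic energy above the separated molecules at ωB97M-V/def2-TZVP//B3LYP-D3(BJ)/ma-def2-SVP (with p functions on hydrogen) in a conductor-like polarizable continuum model of acetonitrile came out 6.4 kcal/mol too high.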